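Let us put the step on the board, with the reacting atoms labelled: `COC(=O)c1ccc(-c2ccc[c:2]([N:7]=[N+:6]=[N-:4])[n:3]2)cc1>>COC(=O)c1ccc(-c2ccc[c:2]3[n:7][n:6][n:4][n:3]23)cc1`.

One bond has to be made, N3-N4, and no bond breaks as drawn. N3 is the ring nitrogen, and N4 is the terminal atom of the azide chain, which runs through N6 and N7 back to C2, the ring carbon next to N3. By the computed bond orders, C2-N7 rises in order and N6-N4 drops in order. The new ring holds C2, N7, N6, N4 and N3, and the ester-bearing aryl group stays as drawn.

As drawn, from left to right, this step is an azide-tetrazole ring closure.

We take the reactant, the saddle point and the product as optimised at B3LYP-D3(BJ)/def2-SVP, and every other level is a single point on those geometries. Barriers are counted from the reactant at its lowest located minimum; unless something else is named they are given in electronic energy, in the gas phase, at B3LYP-D3(BJ)/def2-SVP. What is open for us at the board? How far does the barrier differ from level to level? How high is it at each one? And which sign does the reaction energy carry at each level?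

We begin with the shifts, and with a level that keeps the basis set of the geometry's own level. Set against B3LYP-D3(BJ)/def2-SVP, PBE0-D3(BJ)/def2-SVP//B3LYP-D3(BJ)/def2-SVP moves the barrier, counted from the reactant at its lowest located minimum, by 0.3 kcal/mol, which counts as about the same, both in electronic energy in the gas phase. With the basis set changed as well, set against B3LYP-D3(BJ)/def2-SVP, PBE0-D3(BJ)/def2-TZVP//B3LYP-D3(BJ)/def2-SVP lowers the barrier, counted from the reactant at its lowest located minimum, by 1.1 kcal/mol, both in electronic energy in the gas phase. Now we bring in another functional on that basis set: set against B3LYP-D3(BJ)/def2-SVP, ωB97M-V/def2-TZVP//B3LYP-D3(BJ)/def2-SVP moves the barrier, counted from the reactant at its lowest located minimum, by 1.0 kcal/mol, which counts as about the same, both in electronic energy in the gas phase. There is one level left on our list, and for it, set against B3LYP-D3(BJ)/def2-SVP, M06-2X/def2-TZVP//B3LYP-D3(BJ)/def2-SVP raises the barrier, counted from the reactant at its lowest located minimum, by 2.4 kcal/mol, both in electronic energy in the gas phase.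

Now for the barriers themselves, in that order. Our starting figure is a barrier of 20.9 kcal/mol in electronic energy above the reactant at its lowest located minimum at B3LYP-D3(BJ)/def2-SVP in the gas phase. The first single point gives a barrier of 21.2 kcal/mol in electronic energy above the reactant at its lowest located minimum at PBE0-D3(BJ)/def2-SVP//B3LYP-D3(BJ)/def2-SVP in the gas phase. The second gives a barrier of 19.8 kcal/mol in electronic energy above the reactant at its lowest located minimum at PBE0-D3(BJ)/def2-TZVP//B3LYP-D3(BJ)/def2-SVP in the gas phase. Next on the board we write a barrier of 19.9 kcal/mol in electronic energy above the reactant at its lowest located minimum at ωB97M-V/def2-TZVP//B3LYP-D3(BJ)/def2-SVP in the gas phase. The calculation closes the column with a barrier of 23.3 kcal/mol in electronic energy above the reactant at its lowest located minimum at M06-2X/def2-TZVP//B3LYP-D3(BJ)/def2-SVP in the gas phase.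

That leaves the two ends of the step, the azide on the left and the closed ring on the right. We begin with a reaction energy in electronic energy between the separate, relaxed molecules of the two sides at B3LYP-D3(BJ)/def2-SVP in the gas phase that comes to 3.4 kcal/mol. Beneath it we write a reaction energy in electronic energy between the separate, relaxed molecules of the two sides at PBE0-D3(BJ)/def2-SVP//B3LYP-D3(BJ)/def2-SVP in the gas phase that comes to -0.7 kcal/mol. Then comes a reaction energy in electronic energy between the separate, relaxed molecules of the two sides at PBE0-D3(BJ)/def2-TZVP//B3LYP-D3(BJ)/def2-SVP in the gas phase that comes to -2.4 kcal/mol. The next line carries a reaction energy in electronic energy between the separate, relaxed molecules of the two sides at ωB97M-V/def2-TZVP//B3LYP-D3(BJ)/def2-SVP in the gas phase that comes to -2.5 kcal/mol. Our list ends with a reaction energy in electronic energy between the separate, relaxed molecules of the two sides at M06-2X/def2-TZVP//B3LYP-D3(BJ)/def2-SVP in the gas phase that comes to -0.3 kcal/mol.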